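`F[C:9]([CH:1]=[CH2:2])=[CH2:3].C/[CH:7]=[CH:8]/C=O`

At the saddle point the reacting atoms C1, C2, C8, C7, C3 and C9 form a ring of six atoms, and every bond that changes in this step lies in that ring. The diene `F[C:9]([CH:1]=[CH2:2])=[CH2:3]` carries fluorine on C9 and is held s-cis; its methylene ends are C2 and C3. The alkene partner `C/[CH:7]=[CH:8]/C=O` has a methyl group on C7 and an aldehyde group on C8. In the product `C[C@H:7]1[CH2:3][C:9](F)=[CH:1][CH2:2][C@@H:8]1C=O` C2 is joined to C8 and C3 to C7, so a cyclohexene ring closes. C2-C8 forms and C3-C7 forms. C2-C1 drops to a single bond, C9-C3 drops to a single bond, and C8-C7 drops to a single bond. C1-C9 rises to a double bond, with the fluorine still on C9. The approach located in the calculation is the endo one.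

The structures as drawn leave the energetics open. How high does the saddle point lie above the two separated molecules? How far does that number depend on the level at which it is evaluated? The saddle point and the minima on both sides were optimised at B3LYP-D3(BJ)/def2-SVP in the gas phase, and every other level enters as a single point on those geometries. On conventions, what follows is electronic energy at B3LYP-D3(BJ)/def2-SVP in the gas phase wherever nothing else is named, with each barrier counted from the separated molecules.

For the geometry's own level the result is a 13.4 kcal/mol barrier in electronic energy above the separated molecules at B3LYP-D3(BJ)/def2-SVP in the gas phase. The product side is described by a reaction energy of -40.6 kcal/mol in electronic energy between the separate, relaxed molecules of the two sides at B3LYP-D3(BJ)/def2-SVP in the gas phase.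

The next level keeps the basis set and exchanges the functional. Here the calculation gives an 11.6 kcal/mol barrier in electronic energy above the separated molecules at PBE0-D3(BJ)/def2-SVP//B3LYP-D3(BJ)/def2-SVP in the gas phase. Set against the starting point, going from B3LYP-D3(BJ)/def2-SVP to PBE0-D3(BJ)/def2-SVP//B3LYP-D3(BJ)/def2-SVP, in electronic energy in the gas phase, lowers the barrier, counted from the separated molecules, by 1.8 kcal/mol. The accompanying quantity for the whole step is a reaction energy of -50.7 kcal/mol in electronic energy between the separate, relaxed molecules of the two sides at PBE0-D3(BJ)/def2-SVP//B3LYP-D3(BJ)/def2-SVP in the gas phase.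

A third functional, again in the same basis set, comes next. It yields a 16.9 kcal/mol barrier in electronic energy above the separated molecules at ωB97X-D/def2-SVP//B3LYP-D3(BJ)/def2-SVP in the gas phase. In this case going from B3LYP-D3(BJ)/def2-SVP to ωB97X-D/def2-SVP//B3LYP-D3(BJ)/def2-SVP, in electronic energy in the gas phase, raises the barrier, counted from the separated molecules, by 3.6 kcal/mol. For the two sides of the step this level returns a reaction energy of -48.9 kcal/mol in electronic energy between the separate, relaxed molecules of the two sides at ωB97X-D/def2-SVP//B3LYP-D3(BJ)/def2-SVP in the gas phase.

What remains is the same third functional in the other basis set of the study. What does the reaction energy come to there, and what the barrier? The single points give a reaction energy of -41.5 kcal/mol in electronic energy between the separate, relaxed molecules of the two sides at ωB97X-D/def2-TZVP//B3LYP-D3(BJ)/def2-SVP in the gas phase. For the saddle point they give a 21.0 kcal/mol barrier in electronic energy above the separated molecules at ωB97X-D/def2-TZVP//B3LYP-D3(BJ)/def2-SVP in the gas phase. Referred once again to the geometry's own level, going from B3LYP-D3(BJ)/def2-SVP to ωB97X-D/def2-TZVP//B3LYP-D3(BJ)/def2-SVP, in electronic energy in the gas phase, raises the barrier, counted from the separated molecules, by 7.6 kcal/mol.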